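Student: How high is the barrier for splitting acetylene out of this imine, and what does the transition state look like?

Let us begin with what a forecaster could see, and what stayed hidden. Visible were the drawn structures, the list of bonds that change, and the method to be used. Hidden was every number of the calculation. The reactant is `C#[C:5][C:6](=C)/[N:1]=[CH:4]/C`. It gives `C=[C:6]=[N+:1]=[C-:4]C` and `C#[CH:5]`. Read the labels: N1 joins C4 and C6. C4 carries a methyl group and the hydrogen H4. C6 carries a methylene group and the ethynyl group, whose inner carbon is C5. In the step, C4-H4 breaks, C5-H4 forms and C6-C5 breaks. The atoms that take part are H4, C4, N1, C6 and C5. The fragment that keeps the nitrogen is drawn with a positive formal charge on N1 and a negative one on C4.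

From this the forecaster reasoned toward a barrier. It reasoned that a hydrogen passing around so few atoms would have to travel on a bent line between its two carbons. The forecaster thought that such a bend would cost orbital alignment, so it expected a demanding climb. It reasoned further that the hydrogen would leave a strong bond at the imine carbon. The alkyne carbon was thought to be a poor place to receive a hydrogen while its own bond to C6 was being cut. The forecaster judged the charged cumulene and acetylene to be energy-rich products. The forecaster concluded that the transition state should look like these products. It expected C4-H4 to be stretched but still within reach of C4, and it expected C6-C5 to be largely parted.

Now to the calculation, geometry first. The hydrogen starts with a C4-H4 distance of 1.11 Å at the reactant end of the path. The optimised saddle point has a C4-H4 distance of 1.98 Å at the transition state. On this length, the forecast of 1.40 Å for C4-H4 is 0.58 Å shorter than the calculated value. The place where the hydrogen has gone is seen in the other distance: C5-H4 at the transition state, 1.12 Å, is shorter than C4-H4, 1.98 Å. For scale, the freed acetylene has a C5-H4 distance of 1.08 Å at the product end of the path.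

Next comes the carbon-carbon bond. It starts with a C6-C5 distance of 1.44 Å at the reactant end of the path, and the saddle point shows a C6-C5 distance of 2.14 Å at the transition state. The forecast of 2.05 Å for C6-C5 is 0.09 Å shorter than the calculated value and counts as a hit.

Lengths tell where the atoms are; bond orders tell how much bonding is left. A word on their meaning: the bond orders are of Wiberg's kind, in the IAO basis and the charges are IAO charges, at B3LYP-D3(BJ)/def2-SVP. By this count, C5-H4 stands at 90% of its change in bond order at the transition state, and C4-H4 stands at 89% of its change in bond order. For the third bond, C6-C5 stands at 74% of its change in bond order. As for the sequence, along the path C4-H4 and C5-H4 change together, and along the path C4-H4 changes before C6-C5. The bond that only changes its order appears as C6-N1 with a bond order of 1.52 at the transition state. The charge on the receiving carbon goes from -0.05 e on C5 at the reactant end of the path to -0.18 e on C5 at the transition state. Over the whole set, on average the three forming and breaking bonds stand at 85% of their change in bond order. Regarding the position of the saddle point on the path, the blind forecast that the transition state would be late holds: the saddle point is late.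

That leaves your question about the height. One convention beforehand: unless something else is named, an energy here is an electronic energy at M06-2X/def2-TZVP on geometries from B3LYP-D3(BJ)/def2-SVP in the gas phase, and a barrier is counted from the minimum at the reactant end of the path. The two ends of the path are separated by a reaction energy of 68.5 kcal/mol in electronic energy between the minima at the two ends of the path at M06-2X/def2-TZVP//B3LYP-D3(BJ)/def2-SVP in the gas phase. The climb itself comes out as a barrier of 81.7 kcal/mol in electronic energy above the minimum at the reactant end of the path at M06-2X/def2-TZVP//B3LYP-D3(BJ)/def2-SVP in the gas phase. Set against that number, the blind forecast of 65.0 kcal/mol for the barrier in electronic energy above the minimum at the reactant end of the path at M06-2X/def2-TZVP//B3LYP-D3(BJ)/def2-SVP in the gas phase lies 16.7 kcal/mol under the calculated value.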